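Question: for the ring closure between `C[N-:2][N+:7]#[C:1]C(F)(F)F` and `C[C:9]#[C:5]COC` that gives `COCc1c(C(F)(F)F)nn(C)c1C`, how does the computed barrier differ among the levels applied to one set of optimised structures?

Answer. Two bonds have to be made: C1-C5 forms between the carbon that bears the trifluoromethyl group and the alkyne carbon that bears the methoxymethyl group, and N2-C9 forms between the nitrogen that bears a methyl group and the alkyne carbon that bears the other methyl group. No bond of the drawn structures is broken. The labelled reaction is `C[N-:2][N+:7]#[C:1]C(F)(F)F.COC[C:5]#[C:9]C>>COC[c:5]1[c:1](C(F)(F)F)[n:7][n:2](C)[c:9]1C`. At the saddle point the reacting atoms C1, N7, N2, C9 and C5 form a ring of five atoms. The saddle point and the minima on both sides of it were optimised at B3LYP-D3(BJ)/def2-SVP in the gas phase; every other level named below is a single point on those structures.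

What is open? How high is the barrier at the level of the geometries? What do the other levels give for it, and for the reaction energy? By how much does each differ from the geometry's own level?

The convention comes ahead of any energy: barriers are counted from the complex of the two partners; unless something else is named they are given in electronic energy, in the gas phase, at B3LYP-D3(BJ)/def2-SVP.

For the barriers, with the saddle point and the minima on both sides kept as optimised at B3LYP-D3(BJ)/def2-SVP, the barrier in electronic energy above the complex of the two partners in the gas phase comes to 10.0 kcal/mol at B3LYP-D3(BJ)/def2-SVP, 12.9 kcal/mol at B3LYP/def2-SVP, 8.8 kcal/mol at B3LYP-D3(BJ)/6-31G(d), 10.8 kcal/mol at B3LYP-D3(BJ)/def2-TZVP, 11.5 kcal/mol at M06-2X/6-31G(d) and 13.6 kcal/mol at M06-2X/def2-TZVP.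

Now the reaction energies. The geometry's own level yields a reaction energy in electronic energy between the minima at the two ends of the path at B3LYP-D3(BJ)/def2-SVP in the gas phase that comes to -111.1 kcal/mol. Next comes a reaction energy in electronic energy between the minima at the two ends of the path at B3LYP/def2-SVP//B3LYP-D3(BJ)/def2-SVP in the gas phase that comes to -106.5 kcal/mol. The calculation then has a reaction energy in electronic energy between the minima at the two ends of the path at B3LYP-D3(BJ)/6-31G(d)//B3LYP-D3(BJ)/def2-SVP in the gas phase that comes to -110.7 kcal/mol. After that stands a reaction energy in electronic energy between the minima at the two ends of the path at B3LYP-D3(BJ)/def2-TZVP//B3LYP-D3(BJ)/def2-SVP in the gas phase that comes to -103.6 kcal/mol. The fifth entry is a reaction energy in electronic energy between the minima at the two ends of the path at M06-2X/6-31G(d)//B3LYP-D3(BJ)/def2-SVP in the gas phase that comes to -118.1 kcal/mol. The sixth is a reaction energy in electronic energy between the minima at the two ends of the path at M06-2X/def2-TZVP//B3LYP-D3(BJ)/def2-SVP in the gas phase that comes to -111.2 kcal/mol.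

The shifts of the barrier come in the same order of levels. Set against B3LYP-D3(BJ)/def2-SVP, B3LYP/def2-SVP//B3LYP-D3(BJ)/def2-SVP raises the barrier, counted from the complex of the two partners, by 2.9 kcal/mol, both in electronic energy in the gas phase. Set against B3LYP-D3(BJ)/def2-SVP, B3LYP-D3(BJ)/6-31G(d)//B3LYP-D3(BJ)/def2-SVP lowers the barrier, counted from the complex of the two partners, by 1.2 kcal/mol, both in electronic energy in the gas phase. Set against B3LYP-D3(BJ)/def2-SVP, B3LYP-D3(BJ)/def2-TZVP//B3LYP-D3(BJ)/def2-SVP moves the barrier, counted from the complex of the two partners, by 0.8 kcal/mol, which counts as about the same, both in electronic energy in the gas phase. Set against B3LYP-D3(BJ)/def2-SVP, M06-2X/6-31G(d)//B3LYP-D3(BJ)/def2-SVP raises the barrier, counted from the complex of the two partners, by 1.5 kcal/mol, both in electronic energy in the gas phase. Set against B3LYP-D3(BJ)/def2-SVP, M06-2X/def2-TZVP//B3LYP-D3(BJ)/def2-SVP raises the barrier, counted from the complex of the two partners, by 3.6 kcal/mol, both in electronic energy in the gas phase.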